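Read from the reaction as drawn, `C=[CH:2][CH2:7][NH:5]CO>>[H]/[C-:7]=[NH+:5]/CO.C=[CH2:2]`, the reacting carbon C7 is a methylene carbon with a vinyl group on one side, attached through C2, and the amine nitrogen N5 on the other. The bonds that change in this step: a carbon-hydrogen bond forms, a carbon-carbon bond breaks, a carbon-hydrogen bond breaks and a carbon-nitrogen single bond becomes a double bond; the members of its class, steps that start from one molecule, drawn from two public data sets and recomputed here, share this pattern. For the class it counts which bonds change and which of them share an atom, nothing else in the molecule; no member has more than 10 non-hydrogen atoms. The reactant `C=[CH:2][CH2:7][NH:5]CO` is one open chain with C7 between C2 and N5. C2 carries one hydrogen and a double bond to a terminal methylene carbon. C7 carries two hydrogens, and H7 is the one of these that reacts. N5 carries one hydrogen and a hydroxymethyl group, whose oxygen bears a hydrogen of its own and stands one carbon away from N5. C7-H7 and C7-C2 break, C2-H7 forms, and C7-N5 rises to a double bond. C7 is an atom of three of these four changing bonds, and C2 of two. At the saddle point C2, C7 and H7 form a three-membered ring, and N5 lies outside it. One molecule gives two: ethene `C=[CH2:2]`, in which C2 bears the former H7, and `[H]/[C-:7]=[NH+:5]/CO`, in which C7 bears one hydrogen and a formal negative charge and N5 bears a formal positive charge. In this class one molecule passes through the saddle point; its barriers here are measured from the minimum at the reactant end of the path, at B3LYP-D3(BJ)/def2-SVP, on that level's own geometries and harmonic frequencies, the gas ideal at 1 atm, 298.15 K. To reach a free energy of activation the electronic barrier is corrected for zero-point energy, for thermal enthalpy and, through minus the temperature times its change, for entropy. In free energy the barrier of this step reads 71.0 kcal/mol, in electronic energy 76.7 kcal/mol: they differ by the correction, -5.7 kcal/mol. Taken alone the entropy term amounts to -1.2 kcal/mol; with one molecule, translation is kept and rotation nearly so, and what changes is vibration. 89 steps counted for the class: a median correction of -5.5 kcal/mol, four in five between -6.4 kcal/mol and -4.3 kcal/mol; this step's correction lies inside that range. An estimate for a further step of the class: its electronic barrier with 5.5 kcal/mol taken off, give or take 1.2 kcal/mol; at least four counted steps in five bear that out. What the median correction gives here, 71.2 kcal/mol, misses the computed 71.0 kcal/mol by 0.2 kcal/mol: inside the margin.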